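Left side of the drawing: `C[CH:2]=[N+:9]=[N-:4]` has a methyl group and one hydrogen on C2, and C2 is joined to N9, which carries N4 at the end of the chain. N9 bears the positive formal charge, N4 the negative one. The other partner, `CCC[C:5]1=[CH:6]CCC1`, is a carbon ring with its double bond between C5 and C6. C5 carries the propyl chain and C6 carries one hydrogen. The whole step as drawn: `C[CH:2]=[N+:9]=[N-:4].CCC[C:5]1=[CH:6]CCC1>>CCC[C@@:5]12CCC[C@@H:6]1[N:4]=[N:9][C@H:2]2C`.

The step drawn here, read from left to right, is a 1,3-dipolar cycloaddition of a diazo compound to an alkene.

Reading across the arrow, two bonds form: C2-C5 and N4-C6. C5-C6 drops to a single bond, and so does C2-N9. In the product, C5 has four carbon neighbours, C2 still holds its methyl group and its hydrogen, and C6 still holds its hydrogen. A new ring of C2, N9, N4, C6 and C5 closes onto the old one, with N4 and N9 drawn as a double bond inside it. At the saddle point the reacting atoms form a ring of five atoms.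

The saddle point and the minima on both sides were optimised at B3LYP-D3(BJ)/def2-SVP, and every other level in these notes is a single point on those geometries. Open questions for this one saddle point: what does each change of level do to the barrier? How high is the barrier at each level? And what happens to the reaction energy?

Convention for these notes: unless something else is named, barriers are counted from the separated molecules and given in electronic energy, in the gas phase, at B3LYP-D3(BJ)/def2-SVP.

Shifts go down in my notes before any barrier. Start with the level that keeps the basis set: going from B3LYP-D3(BJ)/def2-SVP to B3LYP/def2-SVP//B3LYP-D3(BJ)/def2-SVP, in electronic energy in the gas phase, raises the barrier, counted from the separated molecules, by 9.1 kcal/mol. The second single point keeps that basis set too: going from B3LYP-D3(BJ)/def2-SVP to ωB97X-D/def2-SVP//B3LYP-D3(BJ)/def2-SVP, in electronic energy in the gas phase, raises the barrier, counted from the separated molecules, by 3.1 kcal/mol. The third keeps the method of the second and takes a new basis set: going from B3LYP-D3(BJ)/def2-SVP to ωB97X-D/def2-TZVP//B3LYP-D3(BJ)/def2-SVP, in electronic energy in the gas phase, raises the barrier, counted from the separated molecules, by 5.8 kcal/mol. The fourth has a new name on both counts: going from B3LYP-D3(BJ)/def2-SVP to M06-2X/6-311+G(d,p)//B3LYP-D3(BJ)/def2-SVP, in electronic energy in the gas phase, raises the barrier, counted from the separated molecules, by 2.7 kcal/mol.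

Now the barriers themselves, beginning from the geometry's own level, where the calculation has a 13.2 kcal/mol barrier above the separated molecules, in electronic energy at B3LYP-D3(BJ)/def2-SVP in the gas phase. The single point that keeps the basis set carries a 22.3 kcal/mol barrier above the separated molecules, in electronic energy at B3LYP/def2-SVP//B3LYP-D3(BJ)/def2-SVP in the gas phase. The second single point comes out with a 16.3 kcal/mol barrier above the separated molecules, in electronic energy at ωB97X-D/def2-SVP//B3LYP-D3(BJ)/def2-SVP in the gas phase. The third has a 19.0 kcal/mol barrier above the separated molecules, in electronic energy at ωB97X-D/def2-TZVP//B3LYP-D3(BJ)/def2-SVP in the gas phase. The fourth has a 15.9 kcal/mol barrier above the separated molecules, in electronic energy at M06-2X/6-311+G(d,p)//B3LYP-D3(BJ)/def2-SVP in the gas phase.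

Last item for my notes: the two ends of the step, `CC=[N+]=[N-]` plus `CCCC1=CCCC1` on one side and `CCC[C@@]12CCC[C@@H]1N=N[C@H]2C` on the other, in the same order of levels. The geometry's own level has a reaction energy that comes to -33.1 kcal/mol between the separate, relaxed molecules of the two sides, in electronic energy at B3LYP-D3(BJ)/def2-SVP in the gas phase. The single point that keeps the basis set carries a reaction energy that comes to -23.7 kcal/mol between the separate, relaxed molecules of the two sides, in electronic energy at B3LYP/def2-SVP//B3LYP-D3(BJ)/def2-SVP in the gas phase. The second single point comes out with a reaction energy that comes to -40.7 kcal/mol between the separate, relaxed molecules of the two sides, in electronic energy at ωB97X-D/def2-SVP//B3LYP-D3(BJ)/def2-SVP in the gas phase. The third has a reaction energy that comes to -36.8 kcal/mol between the separate, relaxed molecules of the two sides, in electronic energy at ωB97X-D/def2-TZVP//B3LYP-D3(BJ)/def2-SVP in the gas phase. The fourth has a reaction energy that comes to -39.2 kcal/mol between the separate, relaxed molecules of the two sides, in electronic energy at M06-2X/6-311+G(d,p)//B3LYP-D3(BJ)/def2-SVP in the gas phase.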